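`[CH2:8]=[N+:7]=[N-:1].FC(F)[C:9]#[CH:4]`

What has to be held fixed before a comparison can mean anything? Both reactions share one reactant, `[CH:4]#[C:9]C(F)F`, with its triple bond C4-C9 and its difluoromethyl group on C9, and both use the three-atom chain C8, N7, N1. The hydrogen member reads `[CH2:8]=[N+:7]=[N-:1].FC(F)[C:9]#[CH:4]>>FC(F)[C:9]1=[CH:4][CH2:8][N:7]=[N:1]1`. Two bonds form, C8-C4 and N1-C9, and a five-membered ring closes. In the drawn product C8-N7 drops to a single bond, and the triple bond C4-C9 stands as a double bond in the ring.

What differs is one group on C8. In the hydrogen member that position carries a hydrogen atom; in the dimethylcarbamoyl member it carries a dimethylcarbamoyl group, and the reactant becomes `CN(C)C(=O)[CH:8]=[N+:7]=[N-:1]`. C8 is itself a reacting atom, and it gains a bond, C8-C4. Two things now have to be known. Does the group alter the height of the barrier, and by how much? And what do the two transition states look like, set side by side?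

Numbers need a frame. The level is ωB97M-V/def2-TZVP//B3LYP-D3(BJ)/def2-SVP in the gas phase, the energies are given in electronic energy and a barrier is counted from the separated molecules, unless something else is named. For this one swap on C8, going from the hydrogen member to the dimethylcarbamoyl member raises the barrier in electronic energy above the separated molecules at ωB97M-V/def2-TZVP//B3LYP-D3(BJ)/def2-SVP in the gas phase by 4.3 kcal/mol, from 12.8 kcal/mol to 17.1 kcal/mol.

A barrier height by itself leaves the transition states unseen. In each member the reacting atoms of the transition state form a ring of five atoms, and in the dimethylcarbamoyl member the non-reacting carbonyl group on C8 is s-trans, with its oxygen on the side of its bond to C8 away from the double bond C8-N7.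

Comparing the forming bonds takes a measure: by bond order is meant the Wiberg bond order in the IAO basis, at B3LYP-D3(BJ)/def2-SVP. The bond that the change touches directly is C8-C4, on the carbon that carries the group. Then N1-C9 needs asking about, at the other end of the chain. How far has each come in each member, and how evenly do they move? The two members are about the same in the mean share of their change in bond order that the two forming bonds have made, the share of its change in bond order that C8-C4 has made, the share of its change in bond order that N1-C9 has made and the synchronicity, all at the transition state.

Where on the path does the saddle point stand in each member? The transition state is early in both members.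

That leaves the end of the step, the products `FC(F)C1=CCN=N1` and `CN(C)C(=O)[C@@H]1C=C(C(F)F)N=N1`. What energy does each reaction come to? The reaction energy in electronic energy between the separate, relaxed molecules of the two sides at ωB97M-V/def2-TZVP//B3LYP-D3(BJ)/def2-SVP in the gas phase for the hydrogen member, -60.7 kcal/mol, is lower than that for the dimethylcarbamoyl member, -53.6 kcal/mol.

One question is left: what do the barriers look like at the level used for the geometries? The barrier in electronic energy above the separated molecules at B3LYP-D3(BJ)/def2-SVP in the gas phase for the dimethylcarbamoyl member, 11.9 kcal/mol, is higher than that for the hydrogen member, 9.6 kcal/mol.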